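`C[N:6]=[N+:9]=[N-:1].CS(=O)(=O)[C:4](C)=[CH2:7]`

Notes to self: one saddle point, several barriers. C4 carries a methyl group and a methanesulfonyl group, and C7 beside it is a bare methylene end. On the azide, N6 carries a methyl group and N1 is the bare terminal nitrogen, with N9 between them. The step as drawn: `C[N:6]=[N+:9]=[N-:1].CS(=O)(=O)[C:4](C)=[CH2:7]>>CS(=O)(=O)[C@:4]1(C)[N:6](C)[N:9]=[N:1][CH2:7]1`. As drawn, from left to right, this step is a 1,3-dipolar cycloaddition of an azide to an alkene. N6-C4 and N1-C7 are the two new bonds, so a ring of five atoms closes; C4-C7 drops to a single bond, and so does N6-N9.

From the structures one would expect the sulfonyl group to make the double bond electron-poor, and the forecaster reasoned that this should lower the barrier somewhat. The methyl group on C4 was thought to weaken that effect, and the new fully substituted carbon was expected to add a penalty. The forecaster assumed that azide additions to simple alkenes were slow, and it expected no especially low barrier here. The forecaster reasoned that trading pi bonds for sigma bonds should release much energy. It thought that the lost delocalisation of the azide and the adjacent ring nitrogens would eat into that gain, and it expected the substituted carbon and the sulfonyl group to take a further share.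

Before any height, some bookkeeping: energies are given in electronic energy at ωB97M-V/def2-TZVP//B3LYP-D3(BJ)/def2-SVP in the gas phase and a barrier is counted from the separated molecules, unless something else is named. For this saddle point the calculation arrives at a barrier that comes to 15.6 kcal/mol above the separated molecules, in electronic energy at ωB97M-V/def2-TZVP//B3LYP-D3(BJ)/def2-SVP in the gas phase. As for the height of the climb, the blind forecast of 20.0 kcal/mol for the barrier in electronic energy above the separated molecules at ωB97M-V/def2-TZVP//B3LYP-D3(BJ)/def2-SVP in the gas phase came out 4.4 kcal/mol too high.

The zero can move, since the two partners also form a complex. Counted from that complex, the same saddle point has a barrier that comes to 22.2 kcal/mol above the complex of the two partners, in electronic energy at ωB97M-V/def2-TZVP//B3LYP-D3(BJ)/def2-SVP in the gas phase. The same comparison can be made with the method behind the geometries. Counted from the complex of the two partners the barrier in electronic energy at B3LYP-D3(BJ)/def2-SVP in the gas phase is 10.9 kcal/mol higher than counted from the separated molecules. One caution: in a basis of this size each partner borrows the other's basis functions once the two are close, which lowers the complex and the transition state by a few kcal/mol against the separated molecules (basis-set superposition).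

Now keep the geometries and swap the method: with the saddle point and the minima on both sides kept as optimised at B3LYP-D3(BJ)/def2-SVP, the barrier in electronic energy above the separated molecules in the gas phase comes to 7.5 kcal/mol at B3LYP-D3(BJ)/def2-SVP, 13.2 kcal/mol at M06-2X/6-311+G(d,p), 13.0 kcal/mol at PBE0-D3(BJ)/def2-TZVP, 12.3 kcal/mol at ωB97X-D/def2-SVP and 15.6 kcal/mol at ωB97M-V/def2-TZVP. Against the first of those values, going from B3LYP-D3(BJ)/def2-SVP to M06-2X/6-311+G(d,p)//B3LYP-D3(BJ)/def2-SVP, in electronic energy in the gas phase, raises the barrier, counted from the separated molecules, by 5.7 kcal/mol. Likewise, going from B3LYP-D3(BJ)/def2-SVP to PBE0-D3(BJ)/def2-TZVP//B3LYP-D3(BJ)/def2-SVP, in electronic energy in the gas phase, raises the barrier, counted from the separated molecules, by 5.5 kcal/mol. And going from B3LYP-D3(BJ)/def2-SVP to ωB97X-D/def2-SVP//B3LYP-D3(BJ)/def2-SVP, in electronic energy in the gas phase, raises the barrier, counted from the separated molecules, by 4.8 kcal/mol.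

Solvent comes last. The barrier, counted from the separated molecules, rises by 3.4 kcal/mol on the way from the gas phase into a conductor-like polarizable continuum model of acetonitrile, at B3LYP-D3(BJ)/def2-SVP, in electronic energy. Alongside that, the barrier, counted from the separated molecules, rises by 1.7 kcal/mol on the way from the gas phase into the SMD (solvation model based on density) continuum model of acetonitrile, at B3LYP-D3(BJ)/def2-SVP, in electronic energy. For toluene, the barrier, counted from the separated molecules, rises by 1.9 kcal/mol on the way from the gas phase into a conductor-like polarizable continuum model of toluene, at B3LYP-D3(BJ)/def2-SVP, in electronic energy. In the second toluene model, the barrier, counted from the separated molecules, moves by 0.3 kcal/mol on the way from the gas phase into the SMD (solvation model based on density) continuum model of toluene, at B3LYP-D3(BJ)/def2-SVP, in electronic energy: the two values count as about the same.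

The step ends at the ring `CN1N=NC[C@]1(C)S(C)(=O)=O`. The calculation finds a reaction energy of -32.9 kcal/mol between the separate, relaxed molecules of the two sides, in electronic energy at ωB97M-V/def2-TZVP//B3LYP-D3(BJ)/def2-SVP in the gas phase. The blind forecast of -25.0 kcal/mol for the reaction energy in electronic energy between the separate, relaxed molecules of the two sides at ωB97M-V/def2-TZVP//B3LYP-D3(BJ)/def2-SVP in the gas phase came out 7.9 kcal/mol too high. The path itself has a reaction energy of -23.2 kcal/mol between the minima at the two ends of the path, in electronic energy at ωB97M-V/def2-TZVP//B3LYP-D3(BJ)/def2-SVP in the gas phase. The method behind the geometries has a reaction energy of -19.4 kcal/mol between the minima at the two ends of the path, in electronic energy at B3LYP-D3(BJ)/def2-SVP in the gas phase.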